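Start at the reactant end of the path, where each partner still has the bonds it is drawn with: `Clc1ccc([N:3]=[N+:2]=[N-:5])cc1.C[C:7]([N+](=O)[O-])=[CH2:6]>>C[C@:7]1([N+](=O)[O-])[N:3](c2ccc(Cl)cc2)[N:2]=[N:5][CH2:6]1`.

As drawn, from left to right, this step is a 1,3-dipolar cycloaddition of an azide to an alkene.

Read the azide along its chain of three nitrogens. N3 carries the benzene ring, and the chlorine stands on the ring carbon opposite N3. N2 is the middle nitrogen, with a formal plus charge, and N5 is the outer nitrogen, with a formal minus charge. The alkene has two carbons that matter. C7 carries a methyl group and a nitro group, and C6 is a methylene end with two hydrogens.

Now compare the two sides of the drawing. Two bonds form, N3-C7 and N5-C6. In the product as drawn, N3, N2, N5, C6 and C7 make up a ring of five atoms. C7-C6 drops to a single bond, and so does N3-N2. C7 keeps its methyl and nitro groups and gains N3, which leaves it with four different groups. N3 keeps the benzene ring, and the formal charges on N2 and N5 are gone from the drawing.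

That is all the structures can tell us. The rest has to come from energies and bond distances, so here are the terms. Barriers are counted from the complex of the two partners; unless something else is named they are given in electronic energy, in the gas phase, at B3LYP-D3(BJ)/def2-SVP, and by bond order is meant the Wiberg bond order in the IAO basis.

How far apart do N3 and C7 stand, and N5 and C6, at the opening of the stretch, and at what energy? At 2% of the stretch of the path in which the bonds change the electronic energy at B3LYP-D3(BJ)/def2-SVP in the gas phase is 8.2 kcal/mol above the complex of the two partners, with N3-C7 at 2.58 Å (bond order 0.05), N5-C6 at 2.49 Å (0.07).

Where does the transition state lie? The transition state comes at 41% of the stretch of the path in which the bonds change.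

How high is that pass? The calculation gives a barrier of 18.7 kcal/mol in electronic energy above the complex of the two partners at B3LYP-D3(BJ)/def2-SVP in the gas phase. Beside it stands a barrier of 23.1 kcal/mol in electronic energy above the complex of the two partners at ωB97M-V/def2-TZVP//B3LYP-D3(BJ)/def2-SVP in the gas phase.

How much of the bond making is done at the transition state? The two forming bonds have made 36% of their change in bond order at the transition state, on average: by that measure (under 40% early, over 60% late) it is early; where it lies on the way, in per cent of the stretch, is another measure.

Then look at N3-C7 and N5-C6 once more: at 51% of the stretch of the path in which the bonds change the electronic energy at B3LYP-D3(BJ)/def2-SVP in the gas phase is 17.3 kcal/mol above the complex of the two partners, with N3-C7 at 2.14 Å (bond order 0.36), N5-C6 at 1.85 Å (0.61).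

The point at 51% of that stretch is not the path's end: its energy stands 34.3 kcal/mol above the minimum at the product end of the path. The full step comes out with a reaction energy of -17.0 kcal/mol in electronic energy between the minima at the two ends of the path at B3LYP-D3(BJ)/def2-SVP in the gas phase.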